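The bonds to be broken in `C[C@@H:9]1/[C:4](=N/O)[CH2:3][NH:8]1>>C[CH:9]=[C:4]=NO.[NH:8]=[CH2:3]` are C3-C4 and C9-N8, both of them edges of one ring. By its class are meant the steps of two public data sets, computed anew, that share its pattern of bonds formed, broken and changed in order between the same elements. The reactant `C[C@H:9]1[NH:8][CH2:3]/[C:4]1=N\O` is an azetidine, a four-membered ring of three carbons and one nitrogen, and it also carries an oxime group. Going round the ring, N8 bears one hydrogen and is joined to the methylene carbon C3 and to C9. C9 carries a methyl group and one hydrogen, and it is a stereocentre as drawn. C4 stands between C3 and C9 and bears no hydrogen; a double bond outside the ring joins it to the oxime nitrogen, whose oxygen carries a hydrogen. The ring comes apart at two opposite edges: C3-C4 breaks and C9-N8 breaks. The other two edges stay, and each of them, C9-C4 and N8-C3, rises to a double bond. Two molecules result. One is the ketenimine `C[CH:9]=[C:4]=NO`, in which C4 now bears two double bonds, and C9 is a stereocentre no longer. The other is methanimine, `[CH2:3]=[NH:8]`, in which N8 and C3 are doubly bonded to each other. No bond to hydrogen forms or breaks, and the bonds of the methyl group and of the hydroxyl group stand on neither side of the change. At the saddle point the reacting atoms C3, C4, C9 and N8 form a ring of four atoms. Gas phase, electronic energies, barriers from the minimum at the reactant end of the path; the geometries come from B3LYP-D3(BJ)/def2-SVP. 64.3 kcal/mol at B3LYP/def2-SVP, 64.7 kcal/mol at B3LYP-D3(BJ)/def2-SVP: this step's barrier moves by +0.4 kcal/mol between the two. For that change the class's median is -0.5 kcal/mol over 85 steps computed alike; eight of ten lie between -0.8 kcal/mol and +0.1 kcal/mol; this step lies over the upper end of that span. Between B3LYP/def2-SVP and B3LYP-D3(BJ)/def2-SVP the class's median move is small, -0.5 kcal/mol: on a next step of this class computed alike it is the allowance that counts: 0.6 kcal/mol around the barrier at B3LYP/def2-SVP with the median added, as in eight of ten or more of these steps. For this step the sum did not come within the allowance: 63.8 kcal/mol, 0.9 kcal/mol from its barrier at B3LYP-D3(BJ)/def2-SVP; with nothing added the two barriers lie 0.4 kcal/mol apart; this step is one of the 85 steps counted.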